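The question is how high the barrier is, how long the two forming bonds are at the transition state and what that transition state looks like in the step `C/[N+:5]([CH2-:3])=[CH:4]\c1ccccc1.C[C:7]#[C:2]Br>>C[N:5]1[CH2:3][C:2](Br)=[C:7](C)[C@@H:4]1c1ccccc1`. The forecaster's first thought was that the two carbons C3 and C4 on either side of N5 should add across the triple bond. The step drawn here, read from left to right, is a 1,3-dipolar cycloaddition of an azomethine ylide to an alkyne. Partner A is `[CH2-:3]/[N+:5](C)=[CH:4]/c1ccccc1`, which bears C3, C4 and N5, and partner B is `C[C:7]#[C:2]Br`, which bears C2 and C7. Partner A carries a methyl group on N5 and a phenyl group on C4, with a positive formal charge on N5 and a negative one on the methylene end C3. Partner B carries bromine on C2 and a methyl group on C7. In the product C4-C7 and C3-C2 are new bonds, and a ring of five atoms closes through N5, C3, C2, C7 and C4.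

The forecaster reasoned that partner A carried only a phenyl group and nothing electron-withdrawing. It thought that the occupied frontier orbital of partner A would therefore sit high in energy and that partner A would be a strong nucleophile. The forecaster judged partner B to be only weakly activated by the bromine. It expected donation from partner A into the empty orbital of partner B to be the main interaction. One would then expect a barrier lower than for an unactivated alkyne but higher than for an ester-bearing one.

The forecaster reasoned that C3 was unsubstituted and exposed and that it should carry the largest coefficient of the nucleophilic orbital. It thought that C4 would be held back by its phenyl group. The forecaster reasoned that C2 would be the more electrophilic alkyne carbon because the bromine would pull density away and the methyl group would push density toward C2, but the second reason is mistaken, since added density would make C2 less electrophilic. It expected the C3-C2 distance to be clearly shorter than the C4-C7 distance at the transition state. The forecaster reasoned that a triple bond giving way to two strong new bonds would make the step strongly exothermic. It expected the transition state to be early, with both forming bonds still long.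

Now to the calculation. For what comes next, here the level is ωB97M-V/def2-TZVP//B3LYP-D3(BJ)/def2-SVP in the gas phase, energies are told in electronic energy and a barrier is measured from the complex of the two partners, save where something else is named. Level after level on the same structures (the saddle point and the minima on both sides, from B3LYP-D3(BJ)/def2-SVP), the barrier in electronic energy above the complex of the two partners in the gas phase reads 4.5 kcal/mol at B3LYP-D3(BJ)/def2-SVP, 5.3 kcal/mol at B3LYP-D3(BJ)/def2-TZVP, 6.6 kcal/mol at M06-2X/def2-TZVP, 6.2 kcal/mol at ωB97X-D/def2-SVP and 5.6 kcal/mol at ωB97M-V/def2-TZVP. The blind forecast of 12.0 kcal/mol for the barrier in electronic energy above the complex of the two partners at ωB97M-V/def2-TZVP//B3LYP-D3(BJ)/def2-SVP in the gas phase turned out 6.4 kcal/mol too high. Across the whole step the calculation has a -88.3 kcal/mol reaction energy between the minima at the two ends of the path, in electronic energy at ωB97M-V/def2-TZVP//B3LYP-D3(BJ)/def2-SVP in the gas phase. On the cost of reshaping the partners, the electronic distortion energy of partner A at B3LYP-D3(BJ)/def2-SVP in the gas phase, 2.8 kcal/mol, is smaller than that of partner B, 7.3 kcal/mol. Set against that cost stands an electronic interaction energy of -13.2 kcal/mol between the two distorted partners at the transition state at B3LYP-D3(BJ)/def2-SVP in the gas phase.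

The optimised saddle point has C4-C7 at 2.72 Å at the transition state. The forecast of 2.50 Å for C4-C7 turned out 0.22 Å too short. The bond to the bromine-bearing carbon comes out with C3-C2 at 2.48 Å. The forecast of 2.25 Å for C3-C2 turned out 0.23 Å too short.

How far have the bonds come? Here bond orders are Wiberg bond orders in the IAO basis, at B3LYP-D3(BJ)/def2-SVP. The computed structure shows a bond order of 0.12 for C4-C7 at the transition state and a bond order of 0.18 for C3-C2. Within the partners it has a bond order of 1.29 for C4-N5, a bond order of 2.60 for C7-C2 and a bond order of 1.37 for C3-N5. C4-C7 stands at 12% of its change in bond order, and C3-C2 stands at 18% of its change in bond order. On average the two forming bonds stand at 15% of their change in bond order. The blind forecast that the transition state would be early holds: the saddle point is early.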